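`Cc1cccc([C:5]#[N+:4][S-:1])c1.OC[C:7]#[CH:8]`

A benzene ring sits on C5 of `Cc1cccc([C:5]#[N+:4][S-:1])c1`, and it carries a methyl group meta to that point of attachment. This molecule is a three-atom chain: C5 is triply bonded to N4, which bears a positive formal charge, and N4 is joined to S1, which bears a negative formal charge. The partner, `OC[C:7]#[CH:8]`, is an alcohol with a carbon-carbon triple bond: a hydroxymethyl group sits on C7, and C8, at the end of the chain, bears one hydrogen. The alkyne carbons join both ends of the three-atom chain. C5-C7 forms at the carbon end and S1-C8 forms at the sulfur end, and no drawn bond breaks. C5-N4 and C7-C8, each drawn triple in its reactant, stand as ring bonds in `Cc1cccc(-[c:5]2[n:4][s:1][cH:8][c:7]2CO)c1`. Its new five-membered ring consists of S1, N4, C5, C7 and C8, with the methyl-substituted benzene ring now on C5, the hydroxymethyl group on C7 and the hydrogen on C8. Of this reaction's class 37 reactions are computed by us and summarised on a card (the numbers of one class's reactions, counted together); each is, as drawn, a 1,3-dipolar cycloaddition of a nitrile sulfide to an alkyne; these reactions all pair a nitrile sulfide with a terminal alkyne; of each the card counts the path that bonds the substituted carbon of the alkyne to the carbon end of the dipole. All energies here are electronic, at ωB97M-V/def2-TZVP//B3LYP-D3(BJ)/def2-SVP in the gas phase, and a barrier is measured from the separated molecules. 11.8 kcal/mol is the card's median barrier, and 10.7 kcal/mol to 12.5 kcal/mol holds eight of ten of its barriers. With each member left out in turn, the median of the others misses its barrier by 0.6 kcal/mol on the mean and comes within two kcal/mol for 100% of them. The other members' median gives this reaction 11.8 kcal/mol. Computed for this reaction itself, the barrier is 10.7 kcal/mol. This barrier lies at the lower edge of the span in which eight of ten of the card's barriers lie, within 0.1 kcal/mol of that end. The estimate came out 1.1 kcal/mol too high, a miss larger than the card's mean error of 0.6 kcal/mol. At the saddle point, C5-C7: between 2.38 Å and 2.40 Å in eight of ten of the card's reactions, 2.38 Å by the card's estimate, 2.33 Å in the calculation; S1-C8: between 2.66 Å and 2.68 Å in eight of ten of the card's reactions, 2.67 Å by the card's estimate, 2.65 Å in the calculation.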